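`c1ccc(C[C@H]2CC[C@@](Cc3cc(-c4cn[nH]c4)on3)([OH:9])CC2)cc1.Cn1cc[n+:8]([C:4](C)=O)c1.CC(C)[C:1](=O)[O-:3]`

The bonds to be made are O9-C4 and H9-O3, and the bonds to be broken are C4-N8 and O9-H9, in the reaction `c1ccc(C[C@H]2CC[C@@](Cc3cc(-c4cn[nH]c4)on3)([OH:9])CC2)cc1.Cn1cc[n+:8]([C:4](C)=O)c1.CC(C)[C:1](=O)[O-:3]>>C[C:4](=O)[O:9][C@]1(Cc2cc(-c3cn[nH]c3)on2)CC[C@H](Cc2ccccc2)CC1.CC(C)[C:1](=O)[OH:3].Cn1cc[n:8]c1`. The change drawn is an acyl transfer from an acyl imidazolium ion to an alcohol, with a carboxylate taking the proton. In the acetyl methylimidazolium, C4 is the carbonyl carbon of the acetyl group and is bonded to N8, the ring nitrogen that carries the formal positive charge as drawn. The ring of this ion has five members. In the substrate, O9 carries H9 and stands on a ring carbon that also bears a methylene group. That ring is a carbocycle of six members, and the alcohol is tertiary. In the isobutyrate, the formal negative charge is drawn on O3, which is bonded to C1. At the saddle point, how long is each of the bonds around C4, and where does H9 stand between O9 and O3? The transition state shows 1.89 Å for O9-C4 and 1.09 Å for H9-O3 and 1.54 Å for C4-N8 and 1.37 Å for O9-H9. For the bonds that break, the calculation places C4-N8 at 1.46 Å in the path's first minimum and O9-H9 at 1.00 Å at the reactant end. For the bonds that form, it places O9-C4 at 1.37 Å in the path's last minimum and H9-O3 at 0.99 Å at the product end. GFN2-xTB gave the Wiberg bond orders. How far has each of these bonds changed at the transition state? The bonds that form have an O9-C4 bond order of 0.42 at the saddle point and an H9-O3 bond order of 0.58. The bonds that break have a C4-N8 bond order of 0.79 and an O9-H9 bond order of 0.24. O3 is also bonded to C1, and there the calculation finds a C1-O3 bond order of 1.29. How high does the barrier lie, and what energy separates the two sides of the step? The source of both energies and geometries is OrbMol v2, a neural network potential. The potential stands in for ωB97M-V with def2-TZVPD. A small network taught on similar steps at the potential's target DFT level corrected the electronic energies. Numbers mean gas-phase electronic energy, counted from the minimum at the start of the path; at the reactant end the molecules lie together as one complex. The step as drawn has a barrier of 11.9 kcal/mol. Its two sides are separated by an energy change of -12.5 kcal/mol from one end of the path to the other, with the products together as one complex. The start is one located arrangement of the partners, in one conformer, which need not be the lowest. Electronic energies include no zero-point energy, and a hydrogen moves in this step. The path ends with the imidazole off the carbon, and a shallow adduct in between cannot be ruled out at the reference level.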